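In `COc1cccc([C:3]#[CH:4])c1.C1CO[BH:5]O1>>COc1cccc(/[CH:3]=[CH:4]/[B:5]2OCCO2)c1`, C3 of the triple bond carries a benzene ring with a methoxy group on it, C4 is the terminal carbon and carries one hydrogen, and B5 stands in a five-membered ring between two oxygen atoms, with H5 as its third substituent. The two oxygen atoms are linked by a two-carbon chain. Comparing the two sides of the arrow, C4-B5 is a new bond, C3-H5 is a new bond and B5-H5 is lost. The boron atom ends up on the terminal carbon, and the hydrogen it carried ends up on the carbon that bears the benzene ring. The step drawn here, read from left to right, is a hydroboration of an alkyne by a free monomeric borane, boron and hydrogen adding to one side over four centres.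

The saddle point of this step and the minima on both sides were optimised at B3LYP-D3(BJ)/def2-SVP, and every other level here is a single point on those geometries. How high does the barrier come out at each level? What does the reaction energy come to at each? The level is B3LYP-D3(BJ)/def2-SVP in the gas phase, the energies are given in electronic energy and a barrier is counted from the separated molecules, unless something else is named. The calculation gives a barrier of 32.0 kcal/mol in electronic energy above the separated molecules at B3LYP-D3(BJ)/def2-SVP in the gas phase for this step. For the first of the single points, the computed value is a barrier of 35.3 kcal/mol in electronic energy above the separated molecules at M06-2X/def2-TZVP//B3LYP-D3(BJ)/def2-SVP in the gas phase. The second single point yields a barrier of 25.5 kcal/mol in electronic energy above the separated molecules at PBE0-D3(BJ)/def2-SVP//B3LYP-D3(BJ)/def2-SVP in the gas phase.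

Now the reaction energies. Both sides of the arrow enter here, with the alkyne and the borane on the left and the single molecule on the right. The optimised structures lead to a -54.2 kcal/mol reaction energy in electronic energy between the separate, relaxed molecules of the two sides at B3LYP-D3(BJ)/def2-SVP in the gas phase. The first single point yields a -48.3 kcal/mol reaction energy in electronic energy between the separate, relaxed molecules of the two sides at M06-2X/def2-TZVP//B3LYP-D3(BJ)/def2-SVP in the gas phase. The second single point comes to a -58.7 kcal/mol reaction energy in electronic energy between the separate, relaxed molecules of the two sides at PBE0-D3(BJ)/def2-SVP//B3LYP-D3(BJ)/def2-SVP in the gas phase.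

Each barrier can now be set against the value at the level of the optimisation, with the single points taken in the same order. Going from B3LYP-D3(BJ)/def2-SVP to M06-2X/def2-TZVP//B3LYP-D3(BJ)/def2-SVP, in electronic energy in the gas phase, raises the barrier, counted from the separated molecules, by 3.3 kcal/mol. Going from B3LYP-D3(BJ)/def2-SVP to PBE0-D3(BJ)/def2-SVP//B3LYP-D3(BJ)/def2-SVP, in electronic energy in the gas phase, lowers the barrier, counted from the separated molecules, by 6.5 kcal/mol.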